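In `CC[C@@H](O)[CH2:6][C:5]#[N:2]>>CC[C@@H](O)[CH2:6][N+:2]#[C-:5]` the bonds at stake are C6-N2, which has to be made, and C6-C5, which has to be broken. The class of this step gathers steps that start from one molecule, drawn from two public data sets and recomputed alike, in each of which, as here, a carbon-nitrogen bond forms and a carbon-carbon bond breaks. Membership goes by the changing bonds and by which of them share an atom, not by what else the molecule bears; the largest member has 10 non-hydrogen atoms. The starting material is a small hydroxy nitrile with a straight chain of five carbons. From one end, an ethyl group leads to a secondary alcohol carbon, a stereocentre carrying its hydroxyl group and one hydrogen. That carbon is joined to C6, a methylene carbon with two hydrogens, and C6 carries the cyano group, in which C5 is tied to N2 by a triple bond. The alcohol carbon therefore stands one bond from C6 and two bonds from C5. N2 is the end of the chain as drawn and bears no hydrogen. C5 has two neighbours, C6 and N2, and bears no hydrogen either. Neither atom has a formal charge in the nitrile, and the molecule contains no ring. The product is an isocyanide: C6 now bears N2 in place of C5, N2 bears C6 and C5 and carries a formal plus charge, and C5 stands at the chain end, bonded to N2 alone, with a formal minus charge. Barriers from the minimum at the reactant end of the path, in electronic energy, in the gas phase, on geometries optimised at B3LYP-D3(BJ)/def2-SVP. From M06-2X/def2-TZVP to ωB97M-V/def2-TZVP this step's barrier goes from 60.0 kcal/mol to 59.3 kcal/mol: by -0.7 kcal/mol. Among the 297 steps of its class computed alike the median move is -0.6 kcal/mol; between -1.4 kcal/mol and +2.3 kcal/mol lie eight of ten: this step lies inside that span. A median move of -0.6 kcal/mol is less than the scatter around it: the allowance counts for more than the median; the barrier at ωB97M-V/def2-TZVP of a next step computed alike is estimated by its barrier at M06-2X/def2-TZVP with the class's median added, give or take 2.9 kcal/mol: in the class itself that held for eight of ten or more of the steps. On this step itself the barrier at M06-2X/def2-TZVP lies 0.7 kcal/mol from the one at ωB97M-V/def2-TZVP; the median added brings it to 59.4 kcal/mol, 0.1 kcal/mol away: within the allowance. This step belongs to the 297 steps counted.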